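Which bonds change in this step, and how far does its barrier depend on the kind of calculation?

Start with the groups at the reacting atoms, which you can read straight off the drawing: `C/[C:4](O)=[C:3](/C)[C:7](=[O:8])[NH:6]C>>C[C@@:4](O)([C:3](C)=[C:7]=[O:8])[NH:6]C`. What is called its class here: steps of two public data sets, computed anew, whose bonds form, break and change in order between the same elements and in the same pattern as this one's.

The reactant `C[NH:6][C:7](=[O:8])/[C:3](C)=[C:4](\C)O` is an enol and an amide in one molecule. C4 bears a hydroxyl group and a methyl group, and a double bond joins it to C3. C3 bears a methyl group of its own, and its third bond goes to C7. C7 is the carbonyl carbon of the amide group: it has a double bond to O8 and a single bond to N6. N6 bears one hydrogen and one methyl group. Read along the chain and you meet N6, C7, C3 and C4 in turn, with O8 attached to C7. N6 and C4 stand at the two ends of that chain, and the reactant has no bond between them.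

Now go from the left side of the arrow to the right. The N6-C7 bond breaks and the new N6-C4 bond forms. The C4-C3 bond drops to a single bond. The C7-C3 bond rises to a double bond. No hydrogen changes place: the hydroxyl group stays on C4, and N6 keeps its hydrogen. At the saddle point, four of the five labelled atoms, N6, C4, C3 and C7, form a ring, and O8 stands outside it.

The product `C[NH:6][C@:4](C)(O)[C:3](C)=[C:7]=[O:8]` is a ketene: C3, with its methyl group, is double-bonded to C7, and C7 is double-bonded to O8. C4 now bears four different groups, namely the hydroxyl group, the methyl group, N6 and C3, and it is drawn with one definite configuration.

The geometries come from B3LYP-D3(BJ)/def2-SVP; the barriers, electronic energies in the gas phase, count from the minimum at the reactant end of the path. Between M06-2X/def2-TZVP and ωB97M-V/def2-TZVP this step's barrier moves by -2.0 kcal/mol: from 47.1 kcal/mol to 45.1 kcal/mol. In its class, 181 steps computed alike, the same change comes to -1.5 kcal/mol in the median and to between -2.2 kcal/mol and -0.9 kcal/mol in eight of ten: this step lies inside that span. A next step of this class computed alike: its barrier at M06-2X/def2-TZVP plus the class's median, give or take 0.7 kcal/mol, is what to expect at ωB97M-V/def2-TZVP: it held in eight of ten or more of these steps. For this step too the sum came within the allowance: 45.6 kcal/mol, 0.5 kcal/mol from its barrier at ωB97M-V/def2-TZVP; with nothing added the two barriers lie 2.0 kcal/mol apart; this step is itself among the 181 steps counted.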